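How high is the barrier for this step, and what does its transition state look like?

Let us begin with what the forecaster could see, and what not. The forecaster saw the structures, the bonds that change and none of the calculation's numbers. You can start from the same place, so here is the step as drawn: `COC(=O)[c:7]1[n:3][n:6][n:2](C2CC2)[n:5]1>>COC(=O)[C:7]#[N+:5][N-:2]C1CC1.[N:3]#[N:6]`.

Read the left side slowly. The ring has five atoms, in the order C7, N3, N6, N2 and N5, and N5 closes back onto C7. The ester group stands on C7 and the cyclopropyl group stands on N2. Now read the right side. Two bonds break, C7-N3 and N2-N6, so N3 and N6 leave as dinitrogen. C7, N5 and N2 stay joined as an open chain, drawn with a triple bond between C7 and N5, a positive charge on N5 and a negative charge on N2.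

The step drawn here, read from left to right, is a loss of dinitrogen from a 2,5-disubstituted tetrazole to a nitrile imine.

Now follow the forecaster's thinking. The forecaster reasoned that this step should be costly, because the nitrile imine would be an energetic species. It thought the ester group on C7 would lower the barrier a little. It reasoned that the cyclopropyl group on N2 would do little either way. The forecaster judged that the energy of the step and the help from releasing a small molecule would put the transition state near the middle of the path. The forecaster reasoned that N2-N6 should break the more readily, because the leaving nitrogen would be building toward a triple bond and the single bond between N2 and N6 would be weak from the start. It expected C7-N3 to be the stronger bond on a stabilized carbon.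

Now let us go through the calculation, one item at a time. The level is B3LYP-D3(BJ)/def2-TZVP//B3LYP-D3(BJ)/def2-SVP in the gas phase and the energies are given in free energy (low modes after Grimme, 1 M), unless something else is named; a barrier is counted from the reactant at its lowest located minimum.

Your first question was the height of the climb. The calculation gives the step a barrier of 31.8 kcal/mol in free energy (low modes after Grimme, 1 M) above the reactant at its lowest located minimum at B3LYP-D3(BJ)/def2-TZVP//B3LYP-D3(BJ)/def2-SVP in the gas phase. The blind forecast of 37.0 kcal/mol for the barrier in free energy (low modes after Grimme, 1 M) above the reactant at its lowest located minimum at B3LYP-D3(BJ)/def2-TZVP//B3LYP-D3(BJ)/def2-SVP in the gas phase was 5.2 kcal/mol too high. The step as a whole carries a 1.2 kcal/mol reaction energy in free energy (low modes after Grimme, 1 M) between the separate, relaxed molecules of the two sides at B3LYP-D3(BJ)/def2-TZVP//B3LYP-D3(BJ)/def2-SVP in the gas phase.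

Your second question takes us to the saddle point. The optimised transition state has a single imaginary frequency of 423i cm-1.

One ring bond that breaks is C7-N3. The path opens with C7-N3 measuring 1.35 Å at the reactant end of the path and arrives at C7-N3 measuring 1.80 Å at the transition state. The forecast of 2.05 Å for C7-N3 was 0.25 Å too long.

The other ring bond that breaks is N2-N6. Here the calculation has N2-N6 measuring 1.33 Å at the reactant end of the path, then N2-N6 measuring 2.35 Å at the transition state. The forecast of 1.90 Å for N2-N6 was 0.45 Å too short.

Distances are only part of the look of a transition state, so let us turn to the bonding and the charges. Bond orders are Wiberg bond orders in the IAO basis and charges are IAO charges, at B3LYP-D3(BJ)/def2-SVP.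

The two ring bonds on their way out show a C7-N3 bond order of 0.49 at the transition state and an N2-N6 bond order of 0.21. The chain and the leaving dinitrogen carry a C7-N5 bond order of 1.75, an N6-N3 bond order of 2.63 and an N5-N2 bond order of 1.55.

For the charges, the path starts with N2 with a charge of 0.17 e at the reactant end of the path and reaches N2 with a charge of -0.17 e at the transition state. At the leaving end, the same pairing sets N3 with a charge of -0.18 e at the reactant end of the path beside N3 with a charge of 0.01 e at the transition state.

Next comes the shape of the path. The path runs in two stages through a single transition state, with no minimum between them. As for the motion itself, of the stretching of the two breaking bonds in the imaginary mode, C7-N3 makes up 94%. The two breaking bonds show a synchronicity of 0.87 at the transition state.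

Last, let us ask how far along the path this structure stands. C7-N3 stands at 64% of its change in bond order at the transition state, and N2-N6 stands at 83% of its change in bond order. Averaged over the pair, the two breaking bonds have made 74% of their change in bond order on average. The blind forecast that the transition state would be central does not hold: the transition state is late.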